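Which groups sit on the reacting atoms of this step, drawn as `C[C@:7]1(c2ccccc2Cl)[CH2:8][C:1](=O)[O:9]1>>C[C:7](c1ccccc1Cl)=[CH2:8].O=[C:1]=[O:9]`? The step drawn here, read from left to right, is a loss of carbon dioxide from a beta-lactone ([2+2] cycloreversion to an alkene).

What does each ring atom carry in the reactant, `C[C@:7]1(c2ccccc2Cl)[CH2:8][C:1](=O)[O:9]1`? C7 bears four different groups: a methyl group, an aryl ring, O9 and C8. The aryl ring is a benzene ring with a chlorine on the carbon ortho to the point of attachment. C7 is therefore a stereocentre, and its configuration is drawn. C8 is a methylene group with two hydrogens and stands between C7 and C1. C1 is the carbonyl carbon of the lactone: it has a double bond to an oxygen outside the ring and single bonds to C8 and O9. O9 is the ring oxygen, linking C1 to C7.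

How is the ring built? C7, C8, C1 and O9 make a ring of four atoms, and the ester group lies inside it, with C1 and O9 both as ring members.

Which bonds are lost? Two bonds break: C8-C1 and C7-O9. These two share no atom, so the ring opens at two places and falls into two molecules.

What is new in the products? C8-C7 rises to a double bond in the alkene `[CH2:8]=[C:7](C)c1ccccc1Cl`, where C7 bears the methyl group and the aryl ring and C8 is a methylene end. This alkene has no stereocentre. O9-C1 rises to a double bond in `O=[C:1]=[O:9]`, where C1 bears two doubly bonded oxygens.

Gas phase, electronic energies, barriers from the reactant at its lowest located minimum; the geometries come from B3LYP-D3(BJ)/def2-SVP. This step's barrier is 35.5 kcal/mol at B3LYP-D3(BJ)/def2-SVP and 40.9 kcal/mol at ωB97M-V/def2-TZVP: it moves by +5.4 kcal/mol. That move has a median of +6.4 kcal/mol in its class (166 steps computed alike) and runs from +4.3 kcal/mol to +8.0 kcal/mol in eight of ten: this step lies inside that span. The barrier at B3LYP-D3(BJ)/def2-SVP with the class's median added came within 2.1 kcal/mol of the barrier at ωB97M-V/def2-TZVP in eight of ten or more of these steps: allow for as much on a next step of the class. This step's own sum, 41.9 kcal/mol, misses its barrier at ωB97M-V/def2-TZVP by 1.0 kcal/mol: within the allowance.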